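What barrier does this step have, and where does its moving hydrogen sit at the saddle point?

Let us take that patiently, beginning with what the forecaster could see, and what not. The forecaster could see the structures and the bonds that change, but it could see no number of the calculation. Here is the step as drawn: `C([C@H:2]1CN(Cc2c[nH]c3[C@H](N=CNc32)N)C[C@@H:8]1[O:9][C:6](=[O:5])C)SC(C)C>>[C:6](=[O:9])([OH:5])C.[C:2]1(CN(C[CH:8]=1)Cc1c2c([C@H](N=CN2)N)[nH]c1)CSC(C)C`.

Read the drawing with me. The reactant has a saturated five-membered ring that holds one nitrogen. C2 and C8 are neighbours in that ring. C2 carries H2 and the side chain with the sulfur. C8 carries O9 of the acetate group, whose carbonyl carbon is C6 and whose carbonyl oxygen is O5. O5-H2 forms, while O9-C8 and C2-H2 break. C8-C2 turns into a double bond, C6-O5 falls to a single bond, and C6-O9 rises to a double bond.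

The reaction is a loss of acetic acid from an acetate.

The forecaster pictured O5 reaching over to take H2 from C2 during the loss of O9 from C8. For the barrier, the forecaster reasoned from the barriers of simple secondary acetates. It expected a purely electronic barrier to stand above those values. It judged that relief in the ring should roughly offset the inductive pull of the ring nitrogen. For H2 the forecaster expected a nearly central position between C2 and O5. It reasoned that the carboxyl oxygen should be a fairly good base in a charge-separated state, so H2 should sit slightly closer to O5 than to C2.

Now we turn to the calculation. A neural network potential named OrbMol v2 provided energies and structures. The potential approximates ωB97M-V/def2-TZVPD. Every electronic energy holds a correction from a small network taught on similar steps at the potential's target DFT level. The measure is gas-phase electronic energy, from the minimum at the start of the path.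

How high is the step, then? The computation shows a barrier that comes to 50.2 kcal/mol. The blind guess of 47.0 kcal/mol for the barrier ended up 3.2 kcal/mol too low. The step also carries a reaction energy that comes to 12.4 kcal/mol from the first minimum to the last, the products lying together as one complex. A single starting conformer stands behind the barrier.

Next comes the bond that breaks at C8. The optimised structures have an O9-C8 length of 1.45 Å at the reactant end and O9-C8 at 2.06 Å at the transition state. GFN2-xTB supplied the Wiberg bond orders. Around C8 the calculation returns an O9-C8 bond order of 0.27 at the transition state and a C8-C2 bond order of 1.36. Within the acetate unit, C6 has a C6-O5 bond order of 1.40 and a C6-O9 bond order of 1.50.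

That leaves H2, the atom you asked about. On the carbon side, the computed structure has a C2-H2 bond order of 0.46. The lengths of that bond are C2-H2 at 1.09 Å at the reactant end of the path and C2-H2 at 1.30 Å in the transition structure. The guess of 1.32 Å for C2-H2 turned out 0.02 Å too long.

On the oxygen side stands an O5-H2 bond order of 0.34. The lengths here are O5-H2 at 0.98 Å at the end of the path and O5-H2 at 1.34 Å at the transition state. For this bond, the guess of 1.29 Å for O5-H2 lay 0.05 Å too short. Zero-point energy is missing from the electronic energies, while a hydrogen moves in this step.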